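Begin at the reactant end of the path, before any bond has started to change, with a single open-chain molecule. The step as drawn is `FC(F)(F)C(F)(F)[C:6](CCC/[CH:8]=[CH:5]/[CH:3]=[CH2:4])=[CH2:1]>>FC(F)(F)C(F)(F)[C@@:6]12CCC[C@@H:8]1[CH:5]=[CH:3][CH2:4][CH2:1]2`. The step drawn here, read from left to right, is an intramolecular Diels-Alder reaction.

What does this one chain hold? Its diene runs over four carbons in a row: C8, C5, C3 and C4. The double bonds of the diene lie at C5-C8 and C4-C3, and C3-C5 is the single bond between them. The other double bond of the molecule is C1-C6, at the opposite end of the chain.

What links these two parts? Three methylene groups in a row run from C8 to C6. This tether holds the diene and C1-C6 in one molecule, and it stays in place through the step.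

What sits on the reacting atoms? C6 carries the tether, a pentafluoroethyl group and its double bond to C1, and it has no hydrogen. The carbon of that group bound to C6 bears two fluorines, and the carbon beyond it bears three. C1 is a methylene end with two hydrogens, and C4 is a methylene end as well. C3 and C5 bear one hydrogen each. C8 bears one hydrogen and the tether.

Which bonds are new? Two bonds form. C4-C1 joins the two methylene ends, and C8-C6 joins the two carbons that carry the tether.

What becomes of the double bonds already there? C1-C6 drops to a single bond. C4-C3 drops to a single bond, and so does C5-C8. C3-C5 rises to a double bond, the one double bond of the product. No bond breaks in this step.

What comes out at the product end? The product holds two rings that share the new bond C8-C6. C6, C8, C5, C3, C4 and C1 make up the six-membered ring, which contains the double bond C3-C5. C6, C8 and the three methylene groups of the tether make up the five-membered ring. The pentafluoroethyl group stays on C6, and C8 keeps its hydrogen. Both of these carbons are drawn with a defined configuration.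

A bond's progress is the share made of its change in Wiberg bond order from end to end of the path; the energies, electronic, in the gas phase, at B3LYP-D3(BJ)/def2-SVP, count from the minimum at the reactant end of the path. This step's barrier is 18.0 kcal/mol and its reaction energy -38.5 kcal/mol. At the saddle point C4-C1 measures 2.14 Å (bond order 0.42) and C8-C6 measures 2.39 Å (bond order 0.28).

On the mean the two forming bonds have come 35% of their way at the saddle point; the 166 steps of its class computed alike show a median of 35%, eight of ten between 33% and 38%: this step lies inside that span. Cut in two at their median reaction energy, -36.3 kcal/mol, these steps part so: the more downhill half has its saddle points at a median of 34%, the other half at 37%: in this class the bonds have come less far at the saddle points of the more downhill steps; this step is of the more downhill half. Taken class by class, 87 classes computed alike: the classes' saddle points lie at a median of 27% in the third with the most downhill median reaction energies (-107.9 kcal/mol to -31.5 kcal/mol), 39% in the middle third, 51% in the third at the uphill end (-9.5 kcal/mol to +39.7 kcal/mol); this step's class, at -36.3 kcal/mol, belongs to the first third; for related steps textbooks know this direction, the more downhill the earlier the saddle point, as the Hammond postulate. A next step of this step's class has 3 points to allow for around the class's median: eight of ten or more of its steps keep within that; less far the more downhill that next step is.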